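`C[N+:3]([C-:4](c1ccccc1F)[CH:9]=[CH2:8])=[CH2:6]`

Both reactions keep one frame. N3 carries a methyl group and a methylene end, C6. C4 sits on N3 and carries a vinyl arm, C9 and C8. I write out the 2-fluorophenyl member: `C[N+:3]([C-:4](c1ccccc1F)[CH:9]=[CH2:8])=[CH2:6]>>C[N:3]1[C:4](c2ccccc2F)=[CH:9][CH2:8][CH2:6]1`. Now the methoxy member: `CO[C-:4]([CH:9]=[CH2:8])[N+:3](C)=[CH2:6]>>CO[C:4]1=[CH:9][CH2:8][CH2:6][N:3]1C`. I read the same changes in both. C6-C8 forms and closes a ring. N3-C6 drops to a single bond. C9-C8 drops to a single bond. C4-C9 rises to a double bond. The drawn product holds a five-membered ring.

One thing differs: the group on C4. It is 2-fluorophenyl in one reaction and methoxy in the other. The group stands directly on a reacting atom, at one end of C4-C9. Neither C6 nor C8 carries it. I have three questions. How high is each barrier? How far has the new bond come at each transition state? What charge sits on the two carbons that join?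

I need an energy now. What follows is electronic energy at ωB97M-V/def2-TZVP on geometries from B3LYP-D3(BJ)/def2-SVP in the gas phase wherever nothing else is named, with each barrier counted from the reactant at its lowest located minimum. Barrier, then. In the calculation, from the 2-fluorophenyl member to the methoxy member the barrier in electronic energy above the reactant at its lowest located minimum at ωB97M-V/def2-TZVP//B3LYP-D3(BJ)/def2-SVP in the gas phase goes down by 1.8 kcal/mol, from 10.6 kcal/mol to 8.8 kcal/mol.

Now I look at each transition state. I fix the convention: bond orders are Wiberg bond orders in the IAO basis and charges are IAO charges, at B3LYP-D3(BJ)/def2-SVP. I take C6-C8, the bond that forms. How far has it come? The share of its change in bond order that C6-C8 has made at the transition state of the 2-fluorophenyl member, 30%, and that at the transition state of the methoxy member, 28%, are about the same. On the path as a whole, the transition state is early in both members.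

Where does each step end? Computed for the two ring products, the reaction energy in electronic energy between the separate, relaxed molecules of the two sides at ωB97M-V/def2-TZVP//B3LYP-D3(BJ)/def2-SVP in the gas phase for the methoxy member, -50.7 kcal/mol, is lower than that for the 2-fluorophenyl member, -44.7 kcal/mol.

Back to the transition state and the two carbons that join. The vinyl end C8 carries a charge of -0.35 e on C8 at the transition state of the 2-fluorophenyl member, against a charge of -0.33 e on C8 at the transition state of the methoxy member. Then the methylene end. The charge on C6 at the transition state of the methoxy member, -0.31 e, is more negative than that at the transition state of the 2-fluorophenyl member, -0.24 e.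

Does the charge on C6 go along with the barrier here?

In this pair the lower barrier in electronic energy above the reactant at its lowest located minimum at ωB97M-V/def2-TZVP//B3LYP-D3(BJ)/def2-SVP in the gas phase goes with the more negative charge on C6 at the transition state.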